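`C/[CH:1]=[CH:7]\Cl.C[C:2](=[O:9])[O:3][OH:10]>>C[C@H:1]1[C@@H:7](Cl)[O:10]1.C[C:2]([OH:9])=[O:3]`

`CO/[CH:7]=[CH:1]\C.C[C:2](=[O:9])[O:3][OH:10]>>CO[C@@H:7]1[C@H:1](C)[O:10]1.C[C:2]([OH:9])=[O:3]`

The two reactions shown share their class: either one, taken from left to right as drawn, is an epoxidation of an alkene by a peracid (the Prilezhaev reaction).

Common to the chloro member and the methoxy member is the peracid on the left-hand side, peracetic acid, in which C2 carries O9 by a double bond and O3 by a single bond, O3 is bonded to O10, and O10 carries H10. Common to both right-hand sides is acetic acid. Beside the peracid stands an alkene with the double bond C1-C7 and a methyl group on C1. Beside the acetic acid stands an epoxide. The ring of this epoxide has three atoms. It is made up of C1, C7 and O10. The right-hand side has the new bonds C1-O10, C7-O10 and H10-O9, and the bonds O10-H10 and O10-O3 are lost. C1-C7 drops to a single bond, C2-O9 drops to a single bond, and O3-C2 rises to a double bond. The one group that is changed is the substituent on C7: a chlorine atom in the chloro member, a methoxy group in the methoxy member, bound through its oxygen atom. On both sides this group sits directly on C7, an atom whose bonds change: an alkene carbon on the left, a ring carbon bonded to O10 on the right.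

The structures of reactants and products were optimised once, at B3LYP-D3(BJ)/def2-SVP, and both levels use them; a reaction energy is, for both members, the difference between the separate, relaxed molecules of the two sides, left-hand side subtracted from right-hand side; the four reaction energies are electronic energies, computed for the gas phase; reaction energies are ranked with their signs, the more negative being the lower, and not ranked at 1.0 kcal/mol or less apart. At B3LYP/def2-SVP the reaction energy of the chloro member is -48.9 kcal/mol and that of the methoxy member -52.0 kcal/mol; the methoxy member's reaction energy is the lower of the two, by 3.1 kcal/mol. The chloro member has a reaction energy of -48.9 kcal/mol at B3LYP-D3(BJ)/def2-SVP, the methoxy member one of -52.1 kcal/mol; the methoxy member's reaction energy is the lower of the two, by 3.2 kcal/mol. The difference, the methoxy member's reaction energy less the chloro member's, is what a formal exchange would cost or give: the methoxy member's reaction forwards together with the chloro member's backwards. The shifts from B3LYP/def2-SVP to B3LYP-D3(BJ)/def2-SVP are 0.0 kcal/mol (the chloro member) and -0.1 kcal/mol (the methoxy member); the difference reads -3.1 kcal/mol at B3LYP/def2-SVP and -3.2 kcal/mol at B3LYP-D3(BJ)/def2-SVP and so changes by 0.1 kcal/mol. In this class, where 570 pairs of 412 reactions are counted, by size, reaction energies shift by 0.1 kcal/mol in the median and differences change by 0.1 kcal/mol; eight in ten differences change by no more than 0.2 kcal/mol; ranking is possible at B3LYP/def2-SVP for 315 pairs: at B3LYP-D3(BJ)/def2-SVP the ranking comes out the same in 309, opposite in none, too close to call in 6; this pair is part of that count. If a further pair from the class is to be judged, the difference at B3LYP/def2-SVP serves as the estimate at B3LYP-D3(BJ)/def2-SVP, to within 0.2 kcal/mol eight times out of ten; in 309 of the 315 ranked pairs the lower member stays the same; single reaction energies are shifted no more than differences in this class: 0.1 kcal/mol against 0.1 kcal/mol in the median; the 0.2 kcal/mol reflects how the differences scatter, not how accurate either level is. This pair's own difference changes by 0.1 kcal/mol between the two settings, within the rule's 0.2 kcal/mol; the methoxy member stays the lower member, at B3LYP/def2-SVP and at B3LYP-D3(BJ)/def2-SVP.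

How often such an estimate holds was counted on some computed cases of the class; for further cases it may hold less often.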